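The 4-chlorophenyl member: `Clc1ccc(/[CH:9]=[S+:3]/[O-:6])cc1.CS[CH:4]=[CH2:5]>>CS[C@H:4]1[O:6][S:3][C@H:9](c2ccc(Cl)cc2)[CH2:5]1`

The pentafluorophenyl member: `Fc1c(F)c(F)c(/[CH:9]=[S+:3]/[O-:6])c(F)c1F.CS[CH:4]=[CH2:5]>>CS[C@H:4]1[O:6][S:3][C@H:9](c2c(F)c(F)c(F)c(F)c2F)[CH2:5]1`

The pair shown is made of two reactions of a single class: each time, from left to right as drawn, a 1,3-dipolar cycloaddition of a sulfine (a thiocarbonyl oxide) to an alkene.

Same in both reactions: the alkene on the left-hand side, with methylthio on C4 and a methylene end at C5, and the sulfine core beside it, where C9 carries one hydrogen and is double-bonded to S3, S3 has a formal plus charge and O6 a formal minus charge. The left-hand side of the 4-chlorophenyl member and of the pentafluorophenyl member is two separate molecules. The right-hand side of each is one molecule, built on a saturated five-membered ring of C4, O6, S3, C9 and C5, with the formal charges gone. Two bonds form in both members: C9-C5 and O6-C4. C9-S3 drops to a single bond. C5-C4 drops to a single bond as well. As drawn, neither side loses a connection between two atoms outright.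

The one changed group is the aryl group on C9. In the 4-chlorophenyl member, it has a chlorine para to C9 and four ring hydrogens. In the pentafluorophenyl member, fluorine occupies all five of those ring positions. On the left-hand side, the group sits directly on C9, a carbon of the double bond to S3. On the right-hand side, it sits directly on C9 again, now the ring carbon bonded to C5. The halogens stand further off, on the aryl ring.

The level B3LYP-D3(BJ)/def2-SVP and electronic energy are common to the four reaction energies; the same structures, those optimised in the gas phase, are used in both media; lower means further towards the negative; at 1.0 kcal/mol or less apart, two reaction energies are too close to call; both reaction energies are defined alike: the difference between the separate, relaxed molecules of the two sides, with the left-hand side subtracted.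

In the gas phase the reaction energy of the 4-chlorophenyl member is -44.2 kcal/mol and that of the pentafluorophenyl member -44.6 kcal/mol; with a difference of 0.4 kcal/mol no lower member is named.

The reaction energies in a conductor-like polarizable continuum model of acetonitrile are -40.9 kcal/mol (the 4-chlorophenyl member) and -42.2 kcal/mol (the pentafluorophenyl member); the pentafluorophenyl member's reaction energy is the lower of the two, by 1.3 kcal/mol.

The difference, the pentafluorophenyl member's reaction energy less the 4-chlorophenyl member's, is itself a reaction energy: that of a formal exchange, the pentafluorophenyl member's reaction run forwards and the 4-chlorophenyl member's run backwards.

From the gas phase to the conductor-like model of acetonitrile, +3.3 kcal/mol is the shift of the 4-chlorophenyl member's reaction energy and +2.4 kcal/mol that of the pentafluorophenyl member's; that takes the difference from -0.4 kcal/mol to -1.3 kcal/mol: a change of 0.9 kcal/mol.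

Within the class (480 counted pairs from 376 reactions), a pair's difference changes by a median of 0.6 kcal/mol, against 3.4 kcal/mol for a reaction energy alone, both as sizes; in eight pairs out of ten the change is 1.1 kcal/mol or less; a lower member is named in the gas phase in 374 pairs; in the conductor-like model of acetonitrile that member stays lower in 338, gives way in none, and the call is too close in 36; this pair is one of the pairs counted for the class.

Looking ahead to the next pair of this class, carry the difference in the gas phase over unchanged; eight times out of ten the difference in the conductor-like model of acetonitrile lies within 1.1 kcal/mol of that; the ranking is kept in 338 of 374 ranked pairs; a difference changes by 0.6 kcal/mol in the median, a reaction energy on its own shifts by 3.4 kcal/mol: at least twice as much; what is measured is the change of medium, not the error of the continuum model.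

Carried over unchanged, this pair's difference would be off by 0.9 kcal/mol, within the 1.1 kcal/mol allowed; and a ranking is possible in the conductor-like model of acetonitrile (the pentafluorophenyl member lower) but not in the gas phase.

How often such an estimate holds was counted on some computed cases of the class; for further cases it may hold less often.

A basis as small as def2-SVP describes oxidised sulfur poorly. The gas-phase reaction energies are better taken from ωB97M-V/def2-TZVP, which on the same geometries gives -37.6 kcal/mol for the 4-chlorophenyl member and -37.5 kcal/mol for the pentafluorophenyl member.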